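In `Cc1ccc([C:9]#[C:1][CH2:5][O:6][S@@:2](C)=O)cc1>>Cc1ccc([C:9](=[C:1]=[CH2:5])[S@:2](C)(=O)=[O:6])cc1`, C9-S2 forms. C5-O6 breaks. The step drawn here, read from left to right, is a [2,3] rearrangement of a propargyl sulfinate to an allenyl sulfone. The reactant is a sulfinate ester: S2 carries a methyl group and one doubly bonded oxygen, and it is joined through O6 to the methylene carbon C5. C5 stands on an alkyne, whose other end, C9, bears a para-tolyl group. The sulfur of the reactant is drawn as a stereocentre. In the product, S2 is bound directly to C9 and carries the methyl group and two doubly bonded oxygens, one of them O6: O6-S2 rises to a double bond. C1-C5 also rises to a double bond, and C9-C1, a triple bond in the reactant, is a double bond in the product. C1 is the middle carbon of the allene, with C5 as its methylene end; C9, at the other end, bears the para-tolyl group and the sulfonyl sulfur. At the saddle point the reacting atoms form a ring of five atoms. The barriers told here are electronic energies, all at B3LYP-D3(BJ)/def2-SVP; every barrier is taken from the reactant at its lowest located minimum; no structure was relaxed in a solvent model: each such model acts on the gas-phase geometries as they are. The barrier of this step is 34.6 kcal/mol in the gas phase, 33.7 kcal/mol in a conductor-like polarizable continuum model of toluene; that makes a shift of -0.9 kcal/mol. Among the steps counted for the class, 79 in all, a median shift of -1.0 kcal/mol is found, and a span of -1.6 kcal/mol to -0.7 kcal/mol for eight of ten; this step belongs to those counted and lies within that span. Where a further step of this class comes in, take 1.0 kcal/mol off the value in the gas phase, and the result estimates that step's barrier in the conductor-like model of toluene, plus or minus 0.6 kcal/mol, the farthest that the span runs from its median; that margin is on the change of medium alone; the margin of this class is larger than half of its median shift (0.6 kcal/mol against 1.0 kcal/mol): in eight of ten counted steps the barrier shifts the same way, by -1.6 kcal/mol at one end and -0.7 kcal/mol at the other. Carried out on this step, the rule gives 34.6 kcal/mol less 1.0 kcal/mol, that is 33.6 kcal/mol; the barrier computed in the conductor-like model of toluene is 33.7 kcal/mol, a distance of 0.1 kcal/mol, inside the margin; with nothing taken off the gap would be 0.9 kcal/mol.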